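Start with what sits at the reacting atoms. In `CC/[CH:9]=[N+:3](/C)[O-:4]` an ethyl group hangs on C9, and N3 carries a methyl group as well as O4. In `C/[CH:1]=[CH:5]/CC#N` C1 bears a methyl group and C5 bears a cyanomethyl group, with the cyano group one carbon away from C5. The whole step as drawn: `CC/[CH:9]=[N+:3](/C)[O-:4].C/[CH:1]=[CH:5]/CC#N>>CC[C@H:9]1[N:3](C)[O:4][C@@H:1](C)[C@@H:5]1CC#N`.

The step drawn here, read from left to right, is a 1,3-dipolar cycloaddition of a nitrone to an alkene.

Two bonds form, C9-C5 and O4-C1, and the product ring has five atoms: C9, N3, O4, C1 and C5. C9-N3 drops to a single bond, and so does C5-C1.

The forecaster reasoned that the cyano group would withdraw only weakly through the saturated carbon. It judged both partners electronically unremarkable, so it expected a moderate orbital gap and a barrier to match. The forecaster expected the ethyl group and the cyanomethyl group to come close during the approach, and that contact should push the barrier up. For the reaction energy, the forecaster reasoned that trading two pi bonds for two sigma bonds should release much energy. It argued that the weak nitrogen-oxygen bond in the ring should temper that gain. The nitrone's lost charge separation and the three adjacent substituted ring carbons should take their share as well.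

Now for actual energies. Unless something else is named, barriers are counted from the separated molecules and given in electronic energy, in the gas phase, at ωB97M-V/def2-TZVP//B3LYP-D3(BJ)/def2-SVP. The calculation gives a barrier that comes to 13.6 kcal/mol in electronic energy above the separated molecules at ωB97M-V/def2-TZVP//B3LYP-D3(BJ)/def2-SVP in the gas phase for this saddle point. The blind forecast of 17.5 kcal/mol for the barrier in electronic energy above the separated molecules at ωB97M-V/def2-TZVP//B3LYP-D3(BJ)/def2-SVP in the gas phase proved 3.9 kcal/mol too high.

Where else can the count start? The two partners also form a complex, the minimum at the reactant end of the path. Counted from that complex, the same saddle point stands at a barrier that comes to 21.3 kcal/mol in electronic energy above the complex of the two partners at ωB97M-V/def2-TZVP//B3LYP-D3(BJ)/def2-SVP in the gas phase. The distance between the two zeros can also be read at the level where the structures were optimised. Counted from the complex of the two partners the barrier in electronic energy at B3LYP-D3(BJ)/def2-SVP in the gas phase is 9.8 kcal/mol higher than counted from the separated molecules. One caution: in a basis of this size each partner borrows the other's basis functions once the two are close, which lowers the complex and the transition state by a few kcal/mol against the separated molecules (basis-set superposition).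

Next, keep the structures and change the level. One set of structures, the saddle point and the minima on both sides as optimised at B3LYP-D3(BJ)/def2-SVP, gives a barrier in electronic energy above the separated molecules in the gas phase of 8.4 kcal/mol at B3LYP-D3(BJ)/def2-SVP, 7.9 kcal/mol at B3LYP-D3(BJ)/6-31G(d), 15.1 kcal/mol at M06-2X/def2-TZVP, 11.8 kcal/mol at PBE0-D3(BJ)/def2-TZVP and 13.6 kcal/mol at ωB97M-V/def2-TZVP. Take the shifts one at a time, each measured from the level of the geometry. The first pair: from B3LYP-D3(BJ)/def2-SVP to B3LYP-D3(BJ)/6-31G(d)//B3LYP-D3(BJ)/def2-SVP the barrier, counted from the separated molecules, moves by 0.5 kcal/mol: the two values count as about the same; both barriers are in electronic energy in the gas phase. Next, from B3LYP-D3(BJ)/def2-SVP to PBE0-D3(BJ)/def2-TZVP//B3LYP-D3(BJ)/def2-SVP the barrier, counted from the separated molecules, rises by 3.4 kcal/mol; both barriers are in electronic energy in the gas phase. The third comparison is this one: from B3LYP-D3(BJ)/def2-SVP to M06-2X/def2-TZVP//B3LYP-D3(BJ)/def2-SVP the barrier, counted from the separated molecules, rises by 6.7 kcal/mol; both barriers are in electronic energy in the gas phase.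

Finally, where the step leads. The path closes with a reaction energy of -19.7 kcal/mol in electronic energy between the minima at the two ends of the path at B3LYP-D3(BJ)/def2-SVP in the gas phase. The same path has a reaction energy of -25.7 kcal/mol in electronic energy between the minima at the two ends of the path at ωB97M-V/def2-TZVP//B3LYP-D3(BJ)/def2-SVP in the gas phase. The step also has a reaction energy of -33.9 kcal/mol in electronic energy between the separate, relaxed molecules of the two sides at ωB97M-V/def2-TZVP//B3LYP-D3(BJ)/def2-SVP in the gas phase. The blind forecast of -27.0 kcal/mol for the reaction energy in electronic energy between the separate, relaxed molecules of the two sides at ωB97M-V/def2-TZVP//B3LYP-D3(BJ)/def2-SVP in the gas phase proved 6.9 kcal/mol too high.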